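`CC(=O)N/[CH:1]=[CH:7]/[CH:9]=[CH:4]/COC[CH:2]=[CH2:8]`

I read the groups on the reacting carbons before anything else. C1 carries the acetamido nitrogen. C4 carries a methylene, then an ether oxygen, then a second methylene, and that chain ends on C2. C2 is the inner carbon of a vinyl group, and C8 is its terminal methylene end. C7 and C9 carry only hydrogen. Here is the step as drawn: `CC(=O)N/[CH:1]=[CH:7]/[CH:9]=[CH:4]/COC[CH:2]=[CH2:8]>>CC(=O)N[C@@H:1]1[CH2:8][C@H:2]2COC[C@@H:4]2[CH:9]=[CH:7]1`.

The step drawn here, read from left to right, is an intramolecular Diels-Alder reaction.

I commit to the bookkeeping now. Two bonds form, C1-C8 and C4-C2. C9-C7 rises to a double bond. C4-C9 drops to a single bond, C7-C1 drops to a single bond, and C2-C8 drops to a single bond. The product `CC(=O)N[C@H]1C=C[C@H]2COC[C@@H]2C1` has a six-membered ring fused to a five-membered ring that holds the oxygen. The saddle point I follow is trans at the ring fusion.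

How high should the climb be? The forecaster reasoned that the acetamido nitrogen would push electrons into the diene. The forecaster judged the vinyl end to be unactivated, so the push and pull should be weak. The trans arrangement was thought to force the short tether across the forming ring. That cost should push the barrier up. And the energy of the whole step? The forecaster reasoned that trading two pi bonds for two sigma bonds would make the step strongly downhill. It expected the trans-fused rings and the lost conjugation of the amide with the diene to claw some of that back.

Now I fix what my energies mean. Unless something else is named, an energy here is an electronic energy at ωB97M-V/def2-TZVP on geometries from B3LYP-D3(BJ)/def2-SVP in the gas phase and a barrier is counted from the minimum at the reactant end of the path.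

The calculation finds a 21.7 kcal/mol barrier in electronic energy above the minimum at the reactant end of the path at ωB97M-V/def2-TZVP//B3LYP-D3(BJ)/def2-SVP in the gas phase. The blind forecast of 28.0 kcal/mol for the barrier in electronic energy above the minimum at the reactant end of the path at ωB97M-V/def2-TZVP//B3LYP-D3(BJ)/def2-SVP in the gas phase lies 6.3 kcal/mol over the calculated value.

That is the bare electronic number, so I go on from it. Zero-point energy is the vibrational energy that a molecule keeps even at absolute zero. With that term I get a 22.3 kcal/mol barrier in electronic energy with zero-point energy above the minimum at the reactant end of the path at ωB97M-V/def2-TZVP//B3LYP-D3(BJ)/def2-SVP in the gas phase.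

Enthalpy is my next stop. There I land on a 21.1 kcal/mol barrier in enthalpy above the minimum at the reactant end of the path at ωB97M-V/def2-TZVP//B3LYP-D3(BJ)/def2-SVP in the gas phase.

The next computed value is a 24.9 kcal/mol barrier in free energy (harmonic, 1 atm) above the minimum at the reactant end of the path at ωB97M-V/def2-TZVP//B3LYP-D3(BJ)/def2-SVP in the gas phase.

Now I change the treatment of the low modes. That gives a 24.0 kcal/mol barrier in free energy (low modes after Grimme, 1 atm) above the minimum at the reactant end of the path at ωB97M-V/def2-TZVP//B3LYP-D3(BJ)/def2-SVP in the gas phase.

The standard state is my last switch. With the harmonic treatment I reach a 24.9 kcal/mol barrier in free energy (harmonic, 1 M) above the minimum at the reactant end of the path at ωB97M-V/def2-TZVP//B3LYP-D3(BJ)/def2-SVP in the gas phase. With the low modes treated as before I reach a 24.0 kcal/mol barrier in free energy (low modes after Grimme, 1 M) above the minimum at the reactant end of the path at ωB97M-V/def2-TZVP//B3LYP-D3(BJ)/def2-SVP in the gas phase.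

I turn to where the step leads. The step shows a reaction energy of -31.3 kcal/mol in electronic energy between the minima at the two ends of the path at B3LYP-D3(BJ)/def2-SVP in the gas phase. It also shows a reaction energy of -37.4 kcal/mol in electronic energy between the minima at the two ends of the path at ωB97M-V/def2-TZVP//B3LYP-D3(BJ)/def2-SVP in the gas phase. The blind forecast of -36.0 kcal/mol for the reaction energy in electronic energy between the minima at the two ends of the path at ωB97M-V/def2-TZVP//B3LYP-D3(BJ)/def2-SVP in the gas phase lies 1.4 kcal/mol over the calculated value and counts as a hit.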